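Bonds to break and bonds to rebuild in `O=[S:5]1(=O)[CH2:3][C:9](F)=[CH:8][C@@H:2]1c1ccccc1>>O=[S:5]=O.F[C:9](=[CH2:3])/[CH:8]=[CH:2]/c1ccccc1`: C3-S5 and C2-S5 break, C3-C9 rises to a double bond, C8-C2 rises to a double bond, and C9-C8 drops to a single bond. Nothing forms between atoms that were apart in the ring: all three carbon-carbon changes sit on links already drawn.

Now the ring as drawn. It has five members, and going round it they are S5, C3, C9, C8 and C2, with C2 bonded back to S5. S5 carries two oxygens and is bonded to the two carbons C3 and C2. C3 is a methylene carbon, C9 bears the fluorine, C8 bears one hydrogen and is double-bonded to C9, and C2 bears one hydrogen and the phenyl group. C2 is also the one stereocentre drawn.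

Take S5 out with its two oxygens and sulfur dioxide leaves as a molecule of its own. The four carbons that remain, C3, C9, C8 and C2, make up an open chain whose two ends have each parted from S5. The count comes right when the double bond in the middle of the chain moves outward to both ends. The chain then reads double, single, double, which is a conjugated diene with the fluorine on C9 and the phenyl group on C2. C3 becomes a terminal methylene carbon. As drawn, the double bond between C8 and C2 is trans, with C9 and the phenyl group on opposite sides, and C2 is a stereocentre no longer. Neither the fluorine nor the phenyl group has a bond on the list of changes.

What remains to ask is how high the path lies from the ring to the diene and sulfur dioxide.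

No structure was relaxed in a solvent: each number there rests on single points at the gas-phase geometries and is set against the gas phase; energies are electronic, at B3LYP-D3(BJ)/def2-SVP, the barrier counted from the minimum at the reactant end of the path; 0.5 kcal/mol or less counts as about the same. For this loss of sulfur dioxide the calculation finds a barrier of 14.6 kcal/mol in the gas phase. In acetonitrile the conductor-like model leaves the barrier unchanged to the tenth of a kcal/mol and SMD lowers it by 0.1 kcal/mol: both count as about the same as in the gas phase. In toluene the conductor-like model raises the barrier by 0.1 kcal/mol and SMD lowers it by 0.2 kcal/mol: both count as about the same as in the gas phase. Acetonitrile and toluene leave the barrier about where the other does, 0.1 kcal/mol apart, both in the conductor-like model. Charges are IAO charges. The labelled atoms as drawn are S5 and the ring carbons C3, C9, C8 and C2, and the bonds that change at them are C3-S5 and C2-S5, which break, C3-C9 and C8-C2, which each rise to a double bond, and C9-C8, which drops to a single bond. At the transition state the labelled atoms bear 0.53 e less charge, signs aside, than at the reactant end of the path. In every 100 steps computed alike whose labelled atoms bear over 0.10 e less charge, signs aside, at the transition state, acetonitrile in the conductor-like model lowers the barrier in 31, raises it in 33 and leaves it about the same in 36: this step belongs to the 36 with about the same barrier; in SMD acetonitrile leaves this step's barrier about the same. On the same geometries the more reliable ωB97M-V/def2-TZVP gives this step a gas-phase barrier of 28.0 kcal/mol.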